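The reactant `C=[C:7](OC(N)=O)[C:3](=O)[CH3:4]` carries two groups on the vinylic carbon C7: an acetyl group, attached through C3, and a carbamate, attached through its ester oxygen. C7 also holds a terminal methylene group. The methyl carbon C4 of the acetyl group sits next to C3 and bears H4. In the labelling of the second channel, `C=[C:7](O[C:1](N)=[O:6])[C:3](C)=O`, the carbamate carbon C1 holds the amino group and the carbonyl oxygen O6.

Both channels give up the same bond to the acetyl group. In channel 1, C7-C3 breaks and C4-H4 breaks, while C7-H4 forms; the products are `[CH2:4]=[C:3]=O` and `C=[CH:7]OC(N)=O`. In channel 2, C7-C3 breaks, C1-C7 forms and C3-O6 forms, so a three-membered ring closes and the acetyl group sits on O6 in the single product `C=C1OC1(N)OC(C)=O`. In each case the reacting atoms make up a ring of four at the transition state.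

From the structures alone, the forecaster reasoned that a hydrogen bridging two carbons in so small a ring would be costly, since hydrogen would have no lone pair to assist the shift. The forecaster mistakenly thought that the acetyl group would give the breaking bond nothing to carry charge, though its carbonyl can carry charge, as in an acylium ion or an enolate. For channel 2 the forecaster pictured a polar shift of heavy atoms, in which C7 would attack C1 and O6 would capture the acyl carbon. It reasoned that the amino group would stabilise positive character on C1, and that the new acyl carbon-oxygen bond would offset the cost of the small ring. The forecaster expected that channel 2 would have the lower barrier by a clear margin.

For the picture at each saddle point, bond orders are Wiberg bond orders in the IAO basis and charges are IAO charges, at B3LYP-D3(BJ)/def2-SVP on the data set's geometries. In channel 1 the calculation gives these shares: C4-H4 has made 73% of its change in bond order at the transition state of channel 1, and C7-H4 has made 42% of its change in bond order. For the carbon-carbon bond, C7-C3 has made 38% of its change in bond order. On the two bonds to the hydrogen: C4-H4 is further along than C7-H4 at the transition state of channel 1. The charges found there are 0.27 e on H4 at the transition state of channel 1 and -0.45 e on C4.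

In channel 2 the calculation gives a different distribution: C7-C3 has made 69% of its change in bond order at the transition state of channel 2, and C1-C7 has made 42% of its change in bond order. For the acyl capture, C3-O6 has made 56% of its change in bond order. The charges found there are 0.60 e on C1 and -0.45 e on O6. As to position, the transition state is central in both channels.

Now the energies: barriers are counted from the reactant as the data set optimised it on its own; unless something else is named they are given in electronic energy, in the gas phase, at B3LYP-D3/TZVP. The energies are the RGD1 data set's own, at B3LYP-D3/TZVP; the set assigned each saddle point to its reaction with a trained classifier and reports no path followed from any of them at a DFT level; bond orders and charges are ours, at B3LYP-D3(BJ)/def2-SVP on the data set's geometries. On which barrier stands where: the blind forecast that channel 2 would have the lower barrier does not hold: the barrier in electronic energy at B3LYP-D3/TZVP in the gas phase (above the reactant as the data set optimised it on its own) on channel 1, 81.9 kcal/mol, is lower than that on channel 2, 83.7 kcal/mol. The calculation finds that the barrier in electronic energy at B3LYP-D3/TZVP in the gas phase (above the reactant as the data set optimised it on its own) of channel 2 lies 1.8 kcal/mol above that of channel 1. On the size of the gap: the blind forecast of 15.0 kcal/mol for the gap by which channel 2 would lie below the other, both barriers taken in electronic energy at B3LYP-D3/TZVP in the gas phase (above the reactant as the data set optimised it on its own), came out 16.8 kcal/mol too large. Within these limits, channel 1 is favoured over channel 2, of the channels that the data set holds from this reactant. For the two product sides the calculation finds that the reaction energy in electronic energy at B3LYP-D3/TZVP in the gas phase (between the molecules of the two sides, each as the data set optimised it on its own) on channel 2, 38.3 kcal/mol, is higher than that on channel 1, 24.2 kcal/mol.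

What sets the two saddle points apart in the bond that they share? The calculation finds that the share of its change in bond order that C7-C3 has made at the transition state of channel 2, 69%, is larger than that at the transition state of channel 1, 38%. How does this share go with the barrier? In this pair the lower barrier in electronic energy at B3LYP-D3/TZVP in the gas phase goes with the smaller share of its change in bond order that C7-C3 has made at the transition state.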